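The bonds to account for stand in the drawing `CC1(C)CC(=O)[N-:5][N+:9]1=[CH2:8].N#CC[N:6]=[CH2:3]>>CC1(C)CC(=O)[N:5]2[N:9]1[CH2:8][N:6](CC#N)[CH2:3]2`. C8-N6 forms and N5-C3 forms, and each of these new bonds links one molecule to the other. C8-N9 drops to a single bond, and N6-C3 drops to a single bond. The cyanomethyl group stays on N6, and the two methyl groups stay on the carbon next to N9. N5, N9, C8, N6 and C3 make up a new five-membered ring, which shares N5 and N9 with the ring already present in `C=[N+]1[N-]C(=O)CC1(C)C`.

As drawn, from left to right, this step is a 1,3-dipolar cycloaddition of an azomethine imine to an imine.

A drawing names the two ends and leaves open what lies between them. What has to be known? Is there a saddle point that joins the two sides, how high does it lie, and how much of that height belongs to the level used to compute it? The calculation locates an exo saddle point. This saddle point and the minima on both sides were optimised at B3LYP-D3(BJ)/def2-SVP, and every other level below is a single point on those geometries.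

Unless something else is named, barriers are counted from the separated molecules and given in electronic energy, in the gas phase, at B3LYP-D3(BJ)/def2-SVP. On this basis the step has a barrier of 3.7 kcal/mol above the separated molecules, in electronic energy at B3LYP-D3(BJ)/def2-SVP in the gas phase. The two ends of the step are separated by a -35.2 kcal/mol reaction energy between the separate, relaxed molecules of the two sides, in electronic energy at B3LYP-D3(BJ)/def2-SVP in the gas phase.

A sceptic does not stop at one level. What height does another level assign to the same saddle point? Start with B3LYP/6-31G(d). There the step has a barrier of 12.4 kcal/mol above the separated molecules, in electronic energy at B3LYP/6-31G(d)//B3LYP-D3(BJ)/def2-SVP in the gas phase. The same single points yield a -24.6 kcal/mol reaction energy between the separate, relaxed molecules of the two sides, in electronic energy at B3LYP/6-31G(d)//B3LYP-D3(BJ)/def2-SVP in the gas phase. Set against the geometry's own level, in electronic energy in the gas phase, the change from B3LYP-D3(BJ)/def2-SVP to B3LYP/6-31G(d)//B3LYP-D3(BJ)/def2-SVP raises the barrier, counted from the separated molecules, by 8.7 kcal/mol.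

What about levels that share a basis set of their own? Next come ωB97X-D/def2-TZVP and ωB97M-V/def2-TZVP, taken one at a time. The calculation assigns a barrier of 8.6 kcal/mol above the separated molecules, in electronic energy at ωB97X-D/def2-TZVP//B3LYP-D3(BJ)/def2-SVP in the gas phase. Its companion figure for the two ends is a -34.9 kcal/mol reaction energy between the separate, relaxed molecules of the two sides, in electronic energy at ωB97X-D/def2-TZVP//B3LYP-D3(BJ)/def2-SVP in the gas phase. In electronic energy in the gas phase, the change from B3LYP-D3(BJ)/def2-SVP to ωB97X-D/def2-TZVP//B3LYP-D3(BJ)/def2-SVP raises the barrier, counted from the separated molecules, by 4.9 kcal/mol. The other of this pair brings a barrier of 6.5 kcal/mol above the separated molecules, in electronic energy at ωB97M-V/def2-TZVP//B3LYP-D3(BJ)/def2-SVP in the gas phase. For the two ends it brings a -36.7 kcal/mol reaction energy between the separate, relaxed molecules of the two sides, in electronic energy at ωB97M-V/def2-TZVP//B3LYP-D3(BJ)/def2-SVP in the gas phase. In electronic energy in the gas phase, the change from B3LYP-D3(BJ)/def2-SVP to ωB97M-V/def2-TZVP//B3LYP-D3(BJ)/def2-SVP raises the barrier, counted from the separated molecules, by 2.8 kcal/mol.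

One level remains, PBE0-D3(BJ)/def2-SVP, and it has the basis set of the geometry's own level. In electronic energy in the gas phase, the change from B3LYP-D3(BJ)/def2-SVP to PBE0-D3(BJ)/def2-SVP//B3LYP-D3(BJ)/def2-SVP lowers the barrier, counted from the separated molecules, by 2.6 kcal/mol. The two ends stand at a -44.3 kcal/mol reaction energy between the separate, relaxed molecules of the two sides, in electronic energy at PBE0-D3(BJ)/def2-SVP//B3LYP-D3(BJ)/def2-SVP in the gas phase. From where is the height counted? Two starting points need stating here, and the step has a barrier of 1.1 kcal/mol above the separated molecules, in electronic energy at PBE0-D3(BJ)/def2-SVP//B3LYP-D3(BJ)/def2-SVP in the gas phase alongside a barrier of 13.8 kcal/mol above the complex of the two partners, in electronic energy at PBE0-D3(BJ)/def2-SVP//B3LYP-D3(BJ)/def2-SVP in the gas phase. The depth of the complex is no sharp number here: in a double-zeta basis close partners borrow each other's basis functions, and that lowers both the complex and the transition state by a few kcal/mol against the separated molecules.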